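In `CC[C:6]([CH:4]=[CH2:9])=[CH2:1].C[C:3]([N+](=O)[O-])=[CH2:7]>>CC[C:6]1=[CH:4][CH2:9][CH2:7][C@@:3](C)([N+](=O)[O-])[CH2:1]1`, the bonds to be made are C9-C7 and C1-C3, both between carbon atoms. As drawn, from left to right, this step is a Diels-Alder reaction. The drawn structures show further changes: C4-C6 rises to a double bond, while C9-C4, C6-C1 and C7-C3 each drop to a single bond. The atoms C1, C3, C7, C9, C4 and C6 make up the six-membered ring of the product, with the nitro and methyl groups on C3 and the ethyl group on C6. At the saddle point the reacting atoms form a ring of six atoms, and the transition state is endo, with the nitro group as reference group. That saddle point and the minima on both sides were optimised at B3LYP-D3(BJ)/def2-SVP in gas phase; every other level is a single point on those geometries. How high is the barrier at the level of the geometry, and how far does the number move from one level to the next? What reaction energy belongs to each level?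

The setting, unless another is named: electronic energy, B3LYP-D3(BJ)/def2-SVP, the gas phase, with a barrier measured from the separated molecules. The step has a barrier that comes to 8.7 kcal/mol above the separated molecules, in electronic energy at B3LYP-D3(BJ)/def2-SVP in the gas phase. Its two sides are separated by a -50.2 kcal/mol reaction energy between the separate, relaxed molecules of the two sides, in electronic energy at B3LYP-D3(BJ)/def2-SVP in the gas phase.

Two further levels keep the basis set of the geometry's own level. The first of them brings a barrier that comes to 19.1 kcal/mol above the separated molecules, in electronic energy at B3LYP/def2-SVP//B3LYP-D3(BJ)/def2-SVP in the gas phase. It also yields a -41.2 kcal/mol reaction energy between the separate, relaxed molecules of the two sides, in electronic energy at B3LYP/def2-SVP//B3LYP-D3(BJ)/def2-SVP in the gas phase. In electronic energy in the gas phase, the change from B3LYP-D3(BJ)/def2-SVP to B3LYP/def2-SVP//B3LYP-D3(BJ)/def2-SVP raises the barrier, counted from the separated molecules, by 10.4 kcal/mol. The second brings a barrier that comes to 13.2 kcal/mol above the separated molecules, in electronic energy at ωB97X-D/def2-SVP//B3LYP-D3(BJ)/def2-SVP in the gas phase. Its single point also yields a -57.9 kcal/mol reaction energy between the separate, relaxed molecules of the two sides, in electronic energy at ωB97X-D/def2-SVP//B3LYP-D3(BJ)/def2-SVP in the gas phase. In electronic energy in the gas phase, the change from B3LYP-D3(BJ)/def2-SVP to ωB97X-D/def2-SVP//B3LYP-D3(BJ)/def2-SVP raises the barrier, counted from the separated molecules, by 4.5 kcal/mol.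

The next level has a basis set of its own. There the step has a barrier that comes to 12.9 kcal/mol above the separated molecules, in electronic energy at M06-2X/6-311+G(d,p)//B3LYP-D3(BJ)/def2-SVP in the gas phase. The two sides are then separated by a -51.7 kcal/mol reaction energy between the separate, relaxed molecules of the two sides, in electronic energy at M06-2X/6-311+G(d,p)//B3LYP-D3(BJ)/def2-SVP in the gas phase. In electronic energy in the gas phase, the change from B3LYP-D3(BJ)/def2-SVP to M06-2X/6-311+G(d,p)//B3LYP-D3(BJ)/def2-SVP raises the barrier, counted from the separated molecules, by 4.2 kcal/mol.

The last two levels share one basis set. The first of this pair brings a barrier that comes to 10.8 kcal/mol above the separated molecules, in electronic energy at PBE0-D3(BJ)/def2-TZVP//B3LYP-D3(BJ)/def2-SVP in the gas phase. Its single point also yields a -53.1 kcal/mol reaction energy between the separate, relaxed molecules of the two sides, in electronic energy at PBE0-D3(BJ)/def2-TZVP//B3LYP-D3(BJ)/def2-SVP in the gas phase. In electronic energy in the gas phase, the change from B3LYP-D3(BJ)/def2-SVP to PBE0-D3(BJ)/def2-TZVP//B3LYP-D3(BJ)/def2-SVP raises the barrier, counted from the separated molecules, by 2.1 kcal/mol. The other member of the pair brings a barrier that comes to 16.4 kcal/mol above the separated molecules, in electronic energy at ωB97M-V/def2-TZVP//B3LYP-D3(BJ)/def2-SVP in the gas phase. The step then comes with a -50.9 kcal/mol reaction energy between the separate, relaxed molecules of the two sides, in electronic energy at ωB97M-V/def2-TZVP//B3LYP-D3(BJ)/def2-SVP in the gas phase. In electronic energy in the gas phase, the change from B3LYP-D3(BJ)/def2-SVP to ωB97M-V/def2-TZVP//B3LYP-D3(BJ)/def2-SVP raises the barrier, counted from the separated molecules, by 7.7 kcal/mol.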